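Start at the reactant end of the path, before any bond has started to change, and write the whole step down: `C[C@:1]1(c2c(F)c(F)c(F)c(F)c2F)[CH2:5][C:4](=O)[O:6]1>>C[C:1](c1c(F)c(F)c(F)c(F)c1F)=[O:6].O=[C:4]=[CH2:5]`. As drawn, from left to right, this step is a [2+2] cycloreversion of a beta-lactone to a ketene and a carbonyl compound.

Now the bookkeeping, molecule by molecule. The reactant, `C[C@:1]1(c2c(F)c(F)c(F)c(F)c2F)[CH2:5][C:4](=O)[O:6]1`, holds one four-membered ring. Walking round that ring: C1 is bonded to C5, C5 to C4, C4 to O6, and O6 back to C1. C4 also carries a carbonyl oxygen outside the ring, and that oxygen stays on C4 in the product. C4 bears no hydrogen. C5 is a methylene carbon with two hydrogens, and it stands between C1 and C4. O6 is the ring oxygen, bonded to the two carbons C1 and C4.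

All the substitution sits on C1. It is a quaternary carbon with four different neighbours: a methyl group, a pentafluorophenyl group, C5 and O6. It is drawn with a defined configuration. The aryl ring is attached directly to C1, and each of its other five ring carbons carries one fluorine, so both positions next to the point of attachment bear fluorine. No atom in any of the three molecules has a formal charge.

Then what has to change, all in the same step. Two bonds break: C5-C1 breaks, and O6-C4 breaks. These two share no atom; they are opposite sides of the ring. No bond forms between atoms that were apart in the reactant. C5-C4 rises to a double bond, and C1-O6 rises to a double bond. The ring therefore splits into two pairs of atoms.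

One pair, C1 and O6, ends up in `C[C:1](=[O:6])c1c(F)c(F)c(F)c(F)c1F`. There C1 is a carbonyl carbon that keeps the methyl and pentafluorophenyl groups, O6 is the carbonyl oxygen, and the stereocentre is gone. The other pair, C4 and C5, ends up in the ketene `[CH2:5]=[C:4]=O`, with C5 as the methylene end and C4 as the middle carbon between C5 and the oxygen it has carried all along.

How far have C5-C1 and O6-C4 come at the saddle point, and where does that stand among the steps of this class?

Counted from the minimum at the reactant end of the path, the energies are electronic, at B3LYP-D3(BJ)/def2-SVP in the gas phase; how far a bond has come is measured by the share made of its change in Wiberg bond order from end to end of the path. This step's barrier is 49.4 kcal/mol and its reaction energy +20.3 kcal/mol. The saddle point has C5-C1 at 2.36 Å (bond order 0.31) and O6-C4 at 1.66 Å (bond order 0.55). The 143 steps of its class, computed alike, have a median of 62% for how far the two breaking bonds have come at the saddle point, and eight of ten lie between 55% and 68%; here it is 57% on the mean: this step lies inside that span. Halved at the median of their reaction energies, +25.4 kcal/mol, these steps show a median of 57% at the saddle points of the less uphill half and of 65% in the other half: in this class the bonds have come less far at the saddle points of the less uphill steps; this step is of the less uphill half. Taken class by class, 87 classes computed alike: the classes' saddle points lie at a median of 27% in the third with the most downhill median reaction energies (-107.9 kcal/mol to -31.5 kcal/mol), 39% in the middle third, 51% in the third at the uphill end (-9.5 kcal/mol to +39.7 kcal/mol); this step's class, at +25.4 kcal/mol, belongs to the last third; for related steps textbooks know this direction, the more downhill the earlier the saddle point, as the Hammond postulate. On a next step of this step's class allow for 7 points to either side of the class's median: eight of ten or more of its steps lie within that; less far the less uphill that next step is.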